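`CC(C)(C[CH:6]=[CH2:3])[C:5](C)([NH2:9])[CH3:1]`

C5 of the reactant carries four groups: the amino group with N9 and its hydrogen H9, the methyl group C1, a second methyl group, and a neighbouring carbon with two methyl groups of its own. That neighbouring carbon is linked through a methylene group to C6, the inner carbon of a terminal alkene whose outer carbon is C3. The step as drawn is `CC(C)(C[CH:6]=[CH2:3])[C:5](C)([NH2:9])[CH3:1]>>[H]/[N:9]=[C:5](\C)C(C)(C)C[CH:6]([CH3:3])[CH3:1]`. Two bonds form, C3-H9 and C6-C1, and two break, N9-H9 and C1-C5. C5-N9 rises to a double bond and C6-C3 drops to a single bond. The methyl group C1 moves from C5 to C6, and H9 moves from N9 to C3. The reacting atoms form a ring of six atoms at the transition state.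

The forecaster reasoned, mistakenly, that a methyl carbon passing between two partners must go through a nearly planar arrangement with its half-bonds on opposite faces, when in fact it can also migrate with retention, with both half-bonds on one face. On the forecaster's premise, the passage should cost more than the transfer of a hydrogen, whose spherical orbital would bond well in both directions. The forecaster expected C5 to add to that cost as it distorts toward the planar imine carbon. The barrier should therefore lie in the range of alkyl shifts and not of hydrogen shifts. The forecaster reasoned that the nitrogen lone pair would push into C5 and weaken C1-C5 before the methyl group found good overlap with C6. It concluded that C1-C5 breaking would run ahead of C6-C1 forming. The forecaster judged the reaction roughly thermoneutral to mildly exothermic, so it expected the transition state near the middle of the path. It expected a single smooth stage with no hidden plateau.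

What follows is electronic energy at B3LYP-D3(BJ)/def2-SVP in the gas phase wherever nothing else is named, with each barrier counted from the minimum at the reactant end of the path. Bond orders are Wiberg bond orders in the IAO basis. Along the path, attention goes to C1-C5 and C6-C1: at 51% of the stretch of the path in which the bonds change the electronic energy at B3LYP-D3(BJ)/def2-SVP in the gas phase is 78.9 kcal/mol above the minimum at the reactant end of the path, with C3-H9 at 1.77 Å (bond order 0.13), C6-C1 at 2.19 Å (0.36), N9-H9 at 1.06 Å (0.77), C1-C5 at 2.35 Å (0.41). Where does the transition state lie? The transition state lies at 57% of the stretch of the path in which the bonds change. The blind forecast that the transition state would be central does not hold: judged by how far the bond changes have come, the transition state is early.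

How high is that saddle point? The calculation gives a barrier of 90.3 kcal/mol in electronic energy above the minimum at the reactant end of the path at ωB97M-V/def2-TZVP//B3LYP-D3(BJ)/def2-SVP in the gas phase, and beside it stands a barrier of 80.0 kcal/mol in electronic energy above the minimum at the reactant end of the path at B3LYP-D3(BJ)/def2-SVP in the gas phase. The blind forecast of 66.0 kcal/mol for the barrier in electronic energy above the minimum at the reactant end of the path at B3LYP-D3(BJ)/def2-SVP in the gas phase was 14.0 kcal/mol too low.

Do the bonds change together or one after the other? Along the path C1-C5 changes before N9-H9. On C1-C5 and C6-C1, the blind forecast that C1-C5 would change before C6-C1 along the path has the numbers leaning in its favour: they put C1-C5 ahead, though not by enough on every measure for a firm call. The forecast that the path would run in one stage holds: along the path the bonds change in one stage.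

The bonds to watch now are N9-H9 and C3-H9: at 74% of the stretch of the path in which the bonds change the electronic energy at B3LYP-D3(BJ)/def2-SVP in the gas phase is 64.8 kcal/mol above the minimum at the reactant end of the path, with C3-H9 at 1.32 Å (bond order 0.62), C6-C1 at 2.01 Å (0.81), N9-H9 at 1.40 Å (0.30), C1-C5 at 2.47 Å (0.08). At 74% of that stretch the path is not yet at its end: the energy there lies 76.5 kcal/mol above the minimum at the product end of the path. The step shows a reaction energy of -11.7 kcal/mol in electronic energy between the minima at the two ends of the path at B3LYP-D3(BJ)/def2-SVP in the gas phase.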